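`O=[N+]([O-])c1cccc([C@H:3]2[CH:8]=[CH:9][CH2:2][S@@:1](=O)[O:6]2)c1>>O=[N+]([O-])c1cccc(/[CH:3]=[CH:8]/[CH:9]=[CH2:2])c1.O=[S:1]=[O:6]`

`CC[C@@H:3]1[CH:8]=[CH:9][CH2:2][S@:1](=O)[O:6]1>>CC/[CH:3]=[CH:8]/[CH:9]=[CH2:2].O=[S:1]=[O:6]`

Read from left to right, both reactions drawn here are of one class: each is a retro-hetero-Diels-Alder loss of sulfur dioxide from a sultine to a diene.

The two structures differ at a single position: the group on C3 is 3-nitrophenyl in the 3-nitrophenyl member and ethyl in the ethyl member. In the 3-nitrophenyl member, this group is a benzene ring joined to C3 through one ring carbon, with a nitro group meta to that carbon. In the ethyl member, it is a two-carbon chain joined to C3 through its methylene carbon. The rest of the drawing is common to both members: a six-membered ring of S1, C2, C9, C8, C3 and O6, in which S1 carries a second, unlabelled oxygen by a double bond, C2 is a methylene carbon, and C9 and C8 share a double bond. Read from left to right, two bonds break in both members, C2-S1 and C3-O6, and the ring divides into two fragments. In the same step, C2-C9 rises to a double bond, C8-C3 rises to a double bond, C9-C8 drops to a single bond and O6-S1 rises to a double bond. The varied group is bonded directly to C3, an atom of the breaking bond C3-O6. The products are sulfur dioxide, which holds S1 and O6, and a diene along C3, C8, C9 and C2, with C2 as its methylene end and the varied group on C3.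

For either member a barrier is the height above the reactant at its lowest located minimum; the geometries come from B3LYP-D3(BJ)/def2-SVP for both kinds of energy, the harmonic frequencies from the same level; the level and the medium stay the same throughout: B3LYP-D3(BJ)/def2-SVP, in the gas phase; at 1.0 kcal/mol or less a gap counts as too close to call; the zero-point-corrected energy is the electronic energy plus the zero-point energy of the harmonic vibrations.

In electronic energy, the 3-nitrophenyl member has a barrier of 17.2 kcal/mol and the ethyl member one of 19.8 kcal/mol; between the two lies a gap of 2.6 kcal/mol, the 3-nitrophenyl member being the lower.

In the zero-point-corrected energy one finds a barrier of 15.6 kcal/mol for the 3-nitrophenyl member and of 18.0 kcal/mol for the ethyl member; the gap is 2.4 kcal/mol, and the lower barrier is the 3-nitrophenyl member's.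

Between electronic energy and the zero-point-corrected energy the two barriers move by -1.6 kcal/mol (the 3-nitrophenyl member) and -1.8 kcal/mol (the ethyl member); with its sign, as the ethyl member's barrier less the 3-nitrophenyl member's, the gap reads +2.6 kcal/mol and then +2.4 kcal/mol: a move of 0.2 kcal/mol.

Taking the counted pairs of the class together, 289 pairs of 249 reactions, the sizes of the moves have these medians: 1.7 kcal/mol for a barrier, 0.1 kcal/mol for a gap; for eight of ten gaps the move is 0.2 kcal/mol or less; where the gap is called in electronic energy, in 148 pairs, the order holds in the zero-point-corrected energy in 146, turns in none and is too close to call in 2; the count takes in this pair too.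

With a further pair of the class in view, carry the gap over from electronic energy to the zero-point-corrected energy unchanged and allow 0.2 kcal/mol, which covers eight cases of ten; against a gap's 0.1 kcal/mol, a barrier's own median move is 1.7 kcal/mol: twice as much or more; these numbers leave aside how near the harmonic treatment comes to the truth.

This pair's own move of the gap, 0.2 kcal/mol, lies within the 0.2 kcal/mol that covers eight cases of ten; the 3-nitrophenyl member has the lower barrier in electronic energy and in the zero-point-corrected energy alike: the order holds.

How often such an estimate holds was counted on some computed cases of the class; for further cases it may hold less often.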